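On seeing the two structures, the forecaster thought of a cycloaddition in which a three-atom unit adds across a carbon-carbon double bond. The drawn structures set the frame. Partner A is `[CH2-:1]/[N+:9](C)=[CH:3]\C#N`, which bears C1, C3 and N9, and partner B is `[CH2:5]=[CH:8]OC(C)=O`, which bears C5 and C8. In partner A the nitrogen N9 carries a formal positive charge and a methyl group. On one side of it stands the methylene carbon C1 with a formal negative charge, on the other the carbon C3 that bears the cyano group. In partner B the carbon C8 bears the acetoxy oxygen, and C5 is the unsubstituted end of the double bond. Two bonds form, C3-C5 and C1-C8. The product `CC(=O)O[C@@H]1C[C@@H](C#N)N(C)C1` holds a five-membered ring that contains one nitrogen atom. The path treated here is the endo one.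

The forecaster reasoned that C1 should be the strongly nucleophilic end of partner A. It reasoned that the cyano group would spread charge away from C3 and would leave that end the less reactive of the two. For partner B, the forecaster argued that the oxygen lone pair should push electron density toward C5, so that C8 would be the more electrophilic carbon. The forecaster concluded that the main bonding interaction would run between C1 and C8. From this it expected the C1-C8 contact to be clearly shorter at the saddle point than the C3-C5 contact. Both contacts were nevertheless expected to remain long. The forecaster thought that a dipole of this kind would react with little reorganisation of either partner, and it expected a strongly exothermic ring closure. An early transition state was what the forecaster expected from these two points. On the barrier, the forecaster assumed that the cyano group would stabilise partner A and that partner B would not be an activated acceptor. It therefore expected a reaction that would not be barrierless, though one with a low barrier.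

The discussion now passes to the optimised saddle point and begins with its geometry. On the cyano-bearing side, the located structure has a C3-C5 distance of 2.48 Å at the transition state. The forecast of 2.48 Å for C3-C5 was exactly right, which counts as a hit. On the methylene side, the same structure shows a C1-C8 distance of 2.26 Å. For this second contact, the forecast of 2.22 Å for C1-C8 was 0.04 Å too short, which counts as a hit.

How far the electronic change has come at that geometry is a separate question, and it needs a convention: the charges are IAO charges and the bond orders are of Wiberg's kind, in the IAO basis, at B3LYP-D3(BJ)/def2-SVP. By that analysis, C3-C5 has covered 26% of the way to its product bond order at the transition state, and C1-C8 has covered 32% of the way to its product bond order. The bonds that give up order can be read alongside: the analysis returns a C5-C8 bond order of 1.58 and a C1-N9 bond order of 1.35, while C3-N9, drawn as a double bond in partner A, drops to a single bond in the product. C1-N9 is drawn as a single bond in both partner A and the product, so its loss of partial double-bond character shows only in the computed order. On average the two forming bonds stand at 29% of their change in bond order. As to where the saddle point lies on the path, the blind forecast that the transition state would be early holds: the saddle point is early.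

The energies remain. A note on how they are quoted comes before them: barriers are counted from the separated molecules; unless something else is named they are given in electronic energy, in the gas phase, at PBE0-D3(BJ)/def2-TZVP//B3LYP-D3(BJ)/def2-SVP. For the ring closure as a whole, the calculation gives a reaction energy in electronic energy between the separate, relaxed molecules of the two sides at PBE0-D3(BJ)/def2-TZVP//B3LYP-D3(BJ)/def2-SVP in the gas phase that comes to -62.8 kcal/mol. The climb to the endo saddle point comes out as a 0.9 kcal/mol barrier in electronic energy above the separated molecules at PBE0-D3(BJ)/def2-TZVP//B3LYP-D3(BJ)/def2-SVP in the gas phase. Against that value, the blind forecast of 10.5 kcal/mol for the barrier in electronic energy above the separated molecules at PBE0-D3(BJ)/def2-TZVP//B3LYP-D3(BJ)/def2-SVP in the gas phase was 9.6 kcal/mol too high.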